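`FC(F)(F)/[C:4]([CH:11]=[CH2:5])=[CH:9]/[CH:6]=[CH:2]\[CH3:1]>>FC(F)(F)[C:4](=[CH:11]/[CH3:5])/[CH:9]=[CH:6]\[CH:2]=[CH2:1]`

`CCOC(=O)/[C:4]([CH:11]=[CH2:5])=[CH:9]/[CH:6]=[CH:2]\[CH3:1]>>CCOC(=O)[C:4](=[CH:11]/[CH3:5])/[CH:9]=[CH:6]\[CH:2]=[CH2:1]`

The two reactions drawn here belong to one class: read from left to right, each is a [1,7]-sigmatropic hydrogen shift.

Common to the trifluoromethyl member and the ethoxycarbonyl member: an open conjugated chain of seven carbons, running C5, C11, C4, C9, C6, C2, C1. C5 is a methylene end, C1 is a methyl group carrying H1, and three double bonds alternate along the chain, starting at the C5 end. In both reactions H1-C5 forms and H1-C1 breaks, which carries one hydrogen from one end of the chain to the other. The double bonds shift along with it: C11-C5 drops to a single bond, C9-C4 drops to a single bond, C2-C6 drops to a single bond, C1-C2 rises to a double bond, C6-C9 rises to a double bond, C4-C11 rises to a double bond.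

The one change between the members is the group on C4: a trifluoromethyl group in the trifluoromethyl member, and an ethoxycarbonyl group, joined through its carbonyl carbon, in the ethoxycarbonyl member. C4 carries no bond to H1 on either side of the arrow. It sits two bonds from C5, with C11 between them, and four bonds from C1, through C9, C6 and C2. The products are again open conjugated trienes with the same group on C4, now with a methylene end at C1 and a methyl group at C5.

A barrier means, for both members, the height above the reactant at its lowest located minimum; one set of geometries, from the gas phase, serves both media; which barrier is the lower is said only for gaps over 1.0 kcal/mol; the numbers compared are electronic energies at B3LYP-D3(BJ)/def2-SVP.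

For the trifluoromethyl member the barrier in the gas phase is 22.2 kcal/mol, for the ethoxycarbonyl member it is 20.7 kcal/mol; between the two lies a gap of 1.5 kcal/mol, the ethoxycarbonyl member being the lower.

In a conductor-like polarizable continuum model of acetonitrile the calculation gives 22.6 kcal/mol for the trifluoromethyl member and 21.1 kcal/mol for the ethoxycarbonyl member: the two lie 1.5 kcal/mol apart, and the ethoxycarbonyl member has the lower barrier.

The trifluoromethyl member's barrier moves by +0.4 kcal/mol from the gas phase to the conductor-like model of acetonitrile, the ethoxycarbonyl member's by +0.4 kcal/mol; the gap, the ethoxycarbonyl member's barrier less the trifluoromethyl member's, stays at -1.5 kcal/mol: no move, to the tenth.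

Across 164 counted pairs of 66 reactions in this class, the sizes of the moves have these medians: 0.5 kcal/mol for a barrier, 0.1 kcal/mol for a gap; for eight of ten gaps the move is 0.5 kcal/mol or less; among the 102 pairs with a called gap in the gas phase the order is the same in the conductor-like model of acetonitrile for 95, the other way round for none and too close to call for 7; this pair is among those counted.

Turning to a further pair of the class, the gap in the gas phase stands for the gap in the conductor-like model of acetonitrile, give or take 0.5 kcal/mol in eight cases of ten; the barriers themselves move at least twice as far: 0.5 kcal/mol in the median against 0.1 kcal/mol; none of these numbers says how accurate the continuum model is.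

This pair's gap moves by 0.0 kcal/mol, within the 0.5 kcal/mol that eight of ten keep; and the order stands: the lower barrier is the ethoxycarbonyl member's in the gas phase and in the conductor-like model of acetonitrile.

How often such an estimate holds was counted on some computed cases of the class; for further cases it may hold less often.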